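Two bonds have to be made in `CC(C)C[C:4]#[N+:5][S-:3].CS[CH:2]=[CH2:7]>>CS[C@@H:2]1[S:3][N:5]=[C:4](CC(C)C)[CH2:7]1`: C4-C7 and S3-C2. As drawn, from left to right, this step is a 1,3-dipolar cycloaddition of a nitrile sulfide to an alkene. Both new bonds join the two reactants, and the drawing contains none that must be broken outright. C4 is the nitrile carbon and bears the isobutyl group; N5 carries the formal positive charge and S3 the formal negative charge. In the alkene, C2 bears the methylthio group and C7 is the unsubstituted methylene end. C7-C2 drops to a single bond, and C4-N5, drawn as a triple bond in the reactant, is drawn as a double bond in the product. The product, `CS[C@H]1CC(CC(C)C)=NS1`, holds a five-membered ring.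

How high is the climb from the two reactants to the saddle point? Is that height one number, or does it depend on the kind of energy quoted, and by how much? Barriers are counted from the separated molecules; unless something else is named they are given in electronic energy, in the gas phase, at ωB97M-V/def2-TZVP//B3LYP-D3(BJ)/def2-SVP. The calculation places this saddle point at a 7.4 kcal/mol barrier in electronic energy above the separated molecules at ωB97M-V/def2-TZVP//B3LYP-D3(BJ)/def2-SVP in the gas phase. The first correction brings an 8.6 kcal/mol barrier in electronic energy with zero-point energy above the separated molecules at ωB97M-V/def2-TZVP//B3LYP-D3(BJ)/def2-SVP in the gas phase. On the geometry's own level, going from electronic energy to electronic energy with zero-point energy at B3LYP-D3(BJ)/def2-SVP in the gas phase raises the barrier, counted from the separated molecules, by 1.2 kcal/mol.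

The enthalpy of activation is the enthalpy difference between the saddle point and the separated reactants, with vibrational and thermal energy and the pressure-volume term included. For this step the computed value is an 8.0 kcal/mol barrier in enthalpy above the separated molecules at ωB97M-V/def2-TZVP//B3LYP-D3(BJ)/def2-SVP in the gas phase. The corresponding shift is also available: going from electronic energy to enthalpy at B3LYP-D3(BJ)/def2-SVP in the gas phase moves the barrier, counted from the separated molecules, by 0.6 kcal/mol, which counts as about the same.

The next kind of energy is free energy, and the step then has a 22.0 kcal/mol barrier in free energy (harmonic, 1 atm) above the separated molecules at ωB97M-V/def2-TZVP//B3LYP-D3(BJ)/def2-SVP in the gas phase. In the same comparison, going from electronic energy to free energy (harmonic, 1 atm) at B3LYP-D3(BJ)/def2-SVP in the gas phase raises the barrier, counted from the separated molecules, by 14.6 kcal/mol. A different treatment of the low modes yields a 22.3 kcal/mol barrier in free energy (low modes after Grimme, 1 atm) above the separated molecules at ωB97M-V/def2-TZVP//B3LYP-D3(BJ)/def2-SVP in the gas phase. The last variable is the standard state. The harmonic treatment then yields a 20.1 kcal/mol barrier in free energy (harmonic, 1 M) above the separated molecules at ωB97M-V/def2-TZVP//B3LYP-D3(BJ)/def2-SVP in the gas phase. The low-mode treatment at that standard state yields a 20.4 kcal/mol barrier in free energy (low modes after Grimme, 1 M) above the separated molecules at ωB97M-V/def2-TZVP//B3LYP-D3(BJ)/def2-SVP in the gas phase.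

The path ends with a reaction energy in electronic energy between the minima at the two ends of the path at B3LYP-D3(BJ)/def2-SVP in the gas phase that comes to -33.1 kcal/mol. The step has a reaction energy in electronic energy between the minima at the two ends of the path at ωB97M-V/def2-TZVP//B3LYP-D3(BJ)/def2-SVP in the gas phase that comes to -41.4 kcal/mol.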